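`C=CC[N+:7](=[CH2:3])[O-:8].CS[C:6]#[CH:9]`

Let us start with the bonds. C3-C9 forms and O8-C6 forms; these are the two new bonds, and nothing in the drawing breaks outright. The partners are `C=CC[N+:7](=[CH2:3])[O-:8]` and `CS[C:6]#[CH:9]`, and what they give is `C=CC[N:7]1[CH2:3][CH:9]=[C:6](SC)[O:8]1`.

Read the structures with me. In one partner, C3 is a methylene end doubly bonded to N7. N7 carries the formal positive charge and the allyl group, and O8 beside it carries the formal negative charge. In the other partner, C9 is the end of the triple bond that bears a hydrogen, and C6 is the end that bears the methylthio group. Where does each end go? C3 goes to C9 and O8 goes to C6, so the sulfur group ends up on the ring carbon next to oxygen. What happens to the old multiple bonds? C3-N7 drops to a single bond. The link between C9 and C6 is drawn triple on the left and double on the right. The formal charges on N7 and O8 are gone in the product.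

What does the saddle point look like? The reacting atoms C3, N7, O8, C6 and C9 form a ring of five atoms there.

Now you need an energy, and an energy needs a convention. Here it is: the level is B3LYP-D3(BJ)/def2-SVP in the gas phase and the energies are given in electronic energy, unless something else is named; a barrier is counted from the separated molecules. The saddle point and the minima on both sides were optimised at that level, and every other level you meet below is a single point on those structures.

How high is the barrier, and how does the number differ from one level to another? Laid side by side, the barrier in electronic energy above the separated molecules in the gas phase, always with the saddle point and the minima on both sides as optimised at B3LYP-D3(BJ)/def2-SVP, comes to 5.1 kcal/mol at B3LYP-D3(BJ)/def2-SVP, 12.6 kcal/mol at B3LYP/def2-SVP, 4.6 kcal/mol at B3LYP-D3(BJ)/6-31G(d) and 8.6 kcal/mol at ωB97X-D/def2-SVP.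

And the energy of the whole step? At the geometry's own level the calculation finds a -51.9 kcal/mol reaction energy in electronic energy between the separate, relaxed molecules of the two sides at B3LYP-D3(BJ)/def2-SVP in the gas phase.

Now go through the other levels one by one. For the reaction energy you have a -45.8 kcal/mol reaction energy in electronic energy between the separate, relaxed molecules of the two sides at B3LYP/def2-SVP//B3LYP-D3(BJ)/def2-SVP in the gas phase. And the barrier? Here, at B3LYP-D3(BJ)/def2-SVP, in electronic energy, the D3(BJ) dispersion term lowers the barrier, counted from the separated molecules, by 7.5 kcal/mol.

Now exchange the basis set. The step comes out with a -55.1 kcal/mol reaction energy in electronic energy between the separate, relaxed molecules of the two sides at B3LYP-D3(BJ)/6-31G(d)//B3LYP-D3(BJ)/def2-SVP in the gas phase. As for the barrier, going from B3LYP-D3(BJ)/def2-SVP to B3LYP-D3(BJ)/6-31G(d)//B3LYP-D3(BJ)/def2-SVP, in electronic energy in the gas phase, moves the barrier, counted from the separated molecules, by 0.5 kcal/mol, which counts as about the same.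

One level remains. It yields a -56.9 kcal/mol reaction energy in electronic energy between the separate, relaxed molecules of the two sides at ωB97X-D/def2-SVP//B3LYP-D3(BJ)/def2-SVP in the gas phase. For the barrier, going from B3LYP-D3(BJ)/def2-SVP to ωB97X-D/def2-SVP//B3LYP-D3(BJ)/def2-SVP, in electronic energy in the gas phase, raises the barrier, counted from the separated molecules, by 3.4 kcal/mol. Outside that comparison, ωB97M-V/def2-TZVP, which benchmarks usually find more accurate, gives this step a barrier of 11.5 kcal/mol and a reaction energy of -52.7 kcal/mol on the same geometries.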